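`C1C[N+:2]([O-:1])=[CH:4]C1.C/[CH:6]=[CH:3]/C>>C[C@@H:6]1[C@@H:4]2CCC[N:2]2[O:1][C@H:3]1C`

`C1C[N+:2]([O-:1])=[CH:4]C1.C/[CH:6]=[CH:3]/C(F)(F)F>>C[C@H:6]1[C@H:4]2CCC[N:2]2[O:1][C@@H:3]1C(F)(F)F`

Each of the two reactions drawn here, read from left to right, is a 1,3-dipolar cycloaddition of a nitrone to an alkene.

In both the methyl member and the trifluoromethyl member, the nitrone is the same molecule: a five-membered ring of N2, C4 and three methylene carbons, with a double bond between N2 and C4 and with O1 attached to N2. N2 carries a formal positive charge and O1 a formal negative charge. Each alkene has a trans double bond between C6 and C3, and C6 bears a methyl group in both. In both members, C4-C6 forms and O1-C3 forms, C4-N2 drops to a single bond, and C6-C3 drops to a single bond. As drawn, no pair of atoms loses its bond entirely. The one change lies on C3: the methyl member has a methyl group there, the trifluoromethyl member a trifluoromethyl group. C3 is one of the two alkene carbons and takes the new bond to O1, so the varied group sits directly on an atom that gains a bond. Each product is an uncharged bicycle: a five-membered ring of O1, N2, C4, C6 and C3 shares the C4-N2 bond with the ring of the nitrone, and C3, C4 and C6 are stereocentres.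

For either member a barrier is the height above the separated molecules; gaps of 1.0 kcal/mol or less are left uncalled; the energies in both media rest on the geometries optimised in the gas phase; electronic energy and the level B3LYP-D3(BJ)/def2-SVP apply to every barrier here.

In the gas phase, the methyl member has a barrier of 9.4 kcal/mol and the trifluoromethyl member one of 7.5 kcal/mol: the trifluoromethyl member has the lower barrier, by 1.9 kcal/mol.

In a conductor-like polarizable continuum model of acetonitrile one finds a barrier of 12.7 kcal/mol for the methyl member and of 10.1 kcal/mol for the trifluoromethyl member; between the two lies a gap of 2.6 kcal/mol, the trifluoromethyl member being the lower.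

With the change of medium the methyl member's barrier moves by +3.3 kcal/mol and the trifluoromethyl member's by +2.6 kcal/mol; with its sign, as the trifluoromethyl member's barrier less the methyl member's, the gap reads -1.9 kcal/mol and then -2.6 kcal/mol: a move of 0.7 kcal/mol.

Across 211 counted pairs of 286 reactions in this class, barriers move by 3.0 kcal/mol in the median, gaps by 0.5 kcal/mol, each taken without its sign; in eight of ten pairs the gap moves by 1.0 kcal/mol at most; the order that is called in the gas phase, in 136 pairs, stands in the conductor-like model of acetonitrile in 115, is turned round in 2 and is too close to call in 19; the count takes in this pair too.

Turning to a further pair of the class, what the gap is in the gas phase serves as the estimate in the conductor-like model of acetonitrile, and eight of ten stay within 1.0 kcal/mol of that; a single barrier is another matter: its median move, 3.0 kcal/mol, is at least twice the gap's, 0.5 kcal/mol; these numbers are on the change of medium alone, not on how true the continuum model is.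

This pair's gap moves by 0.7 kcal/mol, within the allowance of 1.0 kcal/mol; the trifluoromethyl member has the lower barrier in the gas phase and in the conductor-like model of acetonitrile alike: the order holds.

How often such an estimate holds was counted on some computed cases of the class; for further cases it may hold less often.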